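`Fc1cccc([S@@:2]([CH2:5][CH:4]=[CH2:9])=[O:3])c1`

Sulfur S2 carries three groups in `Fc1cccc([S@@:2]([CH2:5][CH:4]=[CH2:9])=[O:3])c1>>Fc1cccc([S:2][O:3][CH2:9][CH:4]=[CH2:5])c1`: the doubly bonded oxygen O3, an allyl chain attached through its methylene carbon C5, and a phenyl ring with a fluorine meta to sulfur. The step drawn here, read from left to right, is a [2,3]-sigmatropic rearrangement of an allylic sulfoxide or selenoxide (the Mislow-Evans type). The left side is an allyl aryl sulfoxide, and its sulfur is drawn as a stereocentre of defined configuration. C5 bears two hydrogens and is joined to C4, an alkene carbon with one hydrogen. C4 is double-bonded to C9, a terminal methylene carbon with two hydrogens. The three carbons of the chain carry no substituent besides these hydrogens. The right side is the allyl ester of a sulfenic acid: S2 has two neighbours, the aryl ring and O3, and O3 is singly bonded to C9, and the chain ends in C5 as a terminal methylene carbon. C9-O3 is the new bond. C5-S2 breaks, and C5 leaves sulfur. S2-O3 drops to a single bond, C9-C4 drops to a single bond, and C4-C5 rises to a double bond. At the transition state the reacting atoms S2, O3, C9, C4 and C5 form a ring of five atoms. The geometries come from B3LYP-D3(BJ)/def2-SVP and stay the same at both levels; the energies are electronic, in the gas phase; reaction energies are differences between the reactant and the product, each at its lowest located minimum. This step's reaction energy reads -10.0 kcal/mol at B3LYP-D3(BJ)/def2-SVP and -0.1 kcal/mol at ωB97M-V/def2-TZVP; that is a shift of +9.9 kcal/mol. For this class (139 counted steps), shifts run from +2.1 kcal/mol to +10.7 kcal/mol in eight cases of ten, with a median of +8.8 kcal/mol; this step, one of those counted, lies inside that span. Given a further step of the class, add 8.8 kcal/mol to the value at B3LYP-D3(BJ)/def2-SVP, and the result estimates that step's reaction energy at ωB97M-V/def2-TZVP, give or take 6.7 kcal/mol (how far that span reaches from its median); that margin is on the change of level alone. On this step: -10.0 kcal/mol plus 8.8 kcal/mol gives -1.2 kcal/mol; at ωB97M-V/def2-TZVP the calculation gives -0.1 kcal/mol; the two values lie 1.1 kcal/mol apart, inside the margin. In solution an allylic sulfoxide is as a rule more stable than its sulfenate, so that rearrangement usually runs slightly uphill.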